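`CCOC(=O)[C@H:5]1[CH:6]=[N:7][CH2:1]1>>CCOC(=O)/[CH:5]=[CH:6]\[N:7]=[CH2:1]`

`CC(=O)[C@H:5]1[CH:6]=[N:7][CH2:1]1>>CC(=O)/[CH:5]=[CH:6]\[N:7]=[CH2:1]`

The two reactions shown share their class: either one, taken from left to right as drawn, is a four-electron ring opening of a 1-azetine.

The ethoxycarbonyl member and the acetyl member share their four reacting atoms: C5, C6, N7 and C1. The left-hand side of each is a four-membered ring of these atoms, with a double bond between C6 and N7. The right-hand side of each is an open chain running from C5 through C6 and N7 to C1, which is a methylene end. C5-C1 breaks. C5-C6 rises to a double bond, N7-C1 rises to a double bond, and C6-N7 drops to a single bond. The changed group sits on C5 on both sides, directly on an atom whose bonds change. In each member a carbonyl carbon is bonded to C5. That carbonyl carbon bears an ethoxy group in the ethoxycarbonyl member and a methyl group in the acetyl member.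

Only the medium changes; the reaction energies stay electronic and at B3LYP-D3(BJ)/def2-SVP; structures are not part of the comparison: reactants and products are the gas-phase ones in both media; either member's reaction energy is a difference between the reactant and the product, each at its lowest located minimum: right-hand side less left-hand side; a difference of 1.0 kcal/mol or less is too close to call; above that, the lower reaction energy is the more negative or less positive one. The reaction energies in the gas phase are -10.1 kcal/mol (the ethoxycarbonyl member) and -11.8 kcal/mol (the acetyl member); the acetyl member's reaction energy is the lower of the two, by 1.7 kcal/mol. In a conductor-like polarizable continuum model of toluene the ethoxycarbonyl member shows a reaction energy of -9.3 kcal/mol, the acetyl member one of -10.7 kcal/mol; the two differ by 1.4 kcal/mol, with the acetyl member the lower. The acetyl member's reaction energy less the ethoxycarbonyl member's equals the energy of an exchange on paper, in which the acetyl member's reaction runs forwards and the ethoxycarbonyl member's backwards. The ethoxycarbonyl member's reaction energy shifts by +0.8 kcal/mol between the gas phase and the conductor-like model of toluene; the acetyl member's shifts by +1.1 kcal/mol; that takes the difference from -1.7 kcal/mol to -1.4 kcal/mol: a change of 0.3 kcal/mol. For 313 pairs from 264 reactions of the class, a pair's difference changes by a median of 0.2 kcal/mol, against 0.5 kcal/mol for a reaction energy alone, both as sizes; in eight pairs out of ten the change is 0.5 kcal/mol or less; of 232 pairs with a lower member in the gas phase, that member is still the lower in the conductor-like model of toluene in 225, the other one in none, and the call is too close in 7; this pair was itself counted. Looking ahead to the next pair of this class, the difference in the gas phase is kept as the estimate in the conductor-like model of toluene, with 0.5 kcal/mol either way covering eight cases out of ten; the ranking is kept in 225 of 232 ranked pairs; one reaction energy alone shifts by 0.5 kcal/mol in the median, at least double the 0.2 kcal/mol of a difference; the counts compare one setting with the other and give no verdict on the continuum model. The rule, applied to this pair, misses by 0.3 kcal/mol, within the 0.5 kcal/mol allowed; the ranking is the same both times: the acetyl member lies lower in the gas phase and in the conductor-like model of toluene.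

How often such an estimate holds was counted on some computed cases of the class; for further cases it may hold less often.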